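Start with what hangs on the reacting atoms. The dipole is `FC(F)[C:9]#[N+:6][S-:2]`: C9 carries a difluoromethyl group and is tied to N6 by a triple bond, and N6 is tied to S2, an end atom with nothing else on it. N6 has the formal plus, S2 the formal minus. The imine is `C/[CH:5]=[N:4]/c1ccc(F)cc1`: C5 carries a methyl group and one hydrogen, and N4 carries the fluorophenyl ring, with the fluorine para to the nitrogen.

So each partner brings two ends: C9 and S2 on the dipole, C5 and N4 on the imine. Two pairings are open, each making two new bonds and closing a ring. Both pairings use the same four end atoms, and only the partners differ.

Take the carbon to dipole sulfur path, drawn as `FC(F)[C:9]#[N+:6][S-:2].C/[CH:5]=[N:4]/c1ccc(F)cc1>>C[C@H:5]1[S:2][N:6]=[C:9](C(F)F)[N:4]1c1ccc(F)cc1`. C9-N4 forms and S2-C5 forms, C9-N6 drops to a double bond, and N4-C5 drops to a single bond.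

The carbon to dipole carbon path: this way round is one of two ways in which these two partners could add; calculation alone does not settle which way such partners take in an experiment.

Its drawing is `FC(F)[C:9]#[N+:6][S-:2].C/[CH:5]=[N:4]/c1ccc(F)cc1>>C[C@@H:5]1[C:9](C(F)F)=[N:6][S:2][N:4]1c1ccc(F)cc1`. Here C9-C5 forms and S2-N4 forms, C9-N6 again drops to a double bond, and C5-N4 drops to a single bond as well.

The two products, `C[C@H]1SN=C(C(F)F)N1c1ccc(F)cc1` and `C[C@@H]1C(C(F)F)=NSN1c1ccc(F)cc1`, are both five-membered rings. In the first, sulfur sits between a carbon and a nitrogen; in the second, between two nitrogens.

Open questions for these notes: how far have the forming bonds come at each transition state? Where does the charge sit on the reacting atoms there? How high is each barrier?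

The bond orders are of Wiberg's kind, in the IAO basis and the charges are IAO charges, at B3LYP-D3(BJ)/def2-SVP. In the first pairing, on average the two forming bonds stand at 24% of their change in bond order at the transition state of the carbon to dipole sulfur path. The imine end there has N4 with a charge of -0.22 e, and C5 with a charge of 0.07 e.

In the second pairing, on average the two forming bonds stand at 30% of their change in bond order at the transition state of the carbon to dipole carbon path. Which new bond has come further here? At the transition state of the carbon to dipole carbon path, C9-C5 is further along than S2-N4. The imine end at this saddle point has N4 with a charge of -0.28 e at the transition state of the carbon to dipole carbon path, and C5 with a charge of 0.02 e.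

Now what the two saddle points share. The transition state is early in both paths, and the synchronicity at the transition state of the carbon to dipole carbon path, 0.72, and that at the transition state of the carbon to dipole sulfur path, 0.73, are about the same.

Where do they part? Look at the dipole's two ends, one at a time. C9 meets N4 in one pairing and C5 in the other. At that carbon, the charge on C9 at the transition state of the carbon to dipole sulfur path, 0.11 e, is more positive than that at the transition state of the carbon to dipole carbon path, 0.03 e. S2 meets C5 in one pairing and N4 in the other. At that sulfur, the charge on S2 at the transition state of the carbon to dipole carbon path, 0.13 e, is more positive than that at the transition state of the carbon to dipole sulfur path, -0.10 e.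

Now the energies. Read every energy as electronic energy at ωB97M-V/def2-TZVP on geometries from B3LYP-D3(BJ)/def2-SVP in the gas phase unless the sentence names something else, and every barrier as measured from the separated molecules. Across the fork, going from the carbon to dipole carbon path to the carbon to dipole sulfur path lowers the barrier in electronic energy above the separated molecules at ωB97M-V/def2-TZVP//B3LYP-D3(BJ)/def2-SVP in the gas phase by 12.7 kcal/mol, from 11.6 kcal/mol to -1.1 kcal/mol. The carbon to dipole sulfur path is favoured over the carbon to dipole carbon path, of the paths computed.

A second pair of barriers belongs beside these: the barrier in electronic energy above the separated molecules at B3LYP-D3(BJ)/def2-SVP in the gas phase on the carbon to dipole sulfur path, -5.0 kcal/mol, is lower than that on the carbon to dipole carbon path, 3.1 kcal/mol. For the two products, the reaction energy in electronic energy between the separate, relaxed molecules of the two sides at ωB97M-V/def2-TZVP//B3LYP-D3(BJ)/def2-SVP in the gas phase on the carbon to dipole carbon path, -43.8 kcal/mol, is higher than that on the carbon to dipole sulfur path, -53.6 kcal/mol.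

Does the charge on S2 go along with the barrier here?

In this pair the lower barrier in electronic energy above the separated molecules at ωB97M-V/def2-TZVP//B3LYP-D3(BJ)/def2-SVP in the gas phase goes with the more negative charge on S2 at the transition state.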